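How far along its path does the saddle point of this step lie, and where does the step stand among others of its class?

The ring of atoms in which the bonds change is the one drawn on the left of this reaction: `O=[S@@:8]1[CH2:5][C:4](c2cccc(Cl)c2)=[CH:6][CH2:3][O:7]1>>O=[S:8]=[O:7].Clc1cccc([C:4](=[CH2:5])[CH:6]=[CH2:3])c1`. Read round from sulfur, it runs S8, C5, C4, C6, C3, O7 and back to S8, a ring of six atoms. The reactant, `O=[S@@:8]1[CH2:5][C:4](c2cccc(Cl)c2)=[CH:6][CH2:3][O:7]1`, is a cyclic compound of sulfur: inside the ring S8 is bonded to C5 and to O7, outside it S8 carries an oxo oxygen, and S8 is drawn with a defined configuration. The only carbon-carbon double bond of the ring lies between C4 and C6. The right-hand side holds two molecules, sulfur dioxide `O=S=O` and the diene `C=CC(=C)c1cccc(Cl)c1`.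

The step drawn here, read from left to right, is a retro-hetero-Diels-Alder loss of sulfur dioxide from a sultine to a diene.

Two bonds break in this step, C5-S8 and C3-O7. They lie on opposite sides of the ring, and each joins sulfur or its ring oxygen to a methylene carbon. S8 and O7 stay bonded and leave as one molecule, with the oxo oxygen still on sulfur. O7-S8 rises to a double bond, and the sulfur of the product carries two doubly bonded oxygens. The four carbons C5, C4, C6 and C3 stay joined as a chain. In that chain C5-C4 rises to a double bond, C6-C3 rises to a double bond, and C4-C6 drops to a single bond.

As for what the reacting atoms bear, C5 and C3 are methylene carbons, and C6 carries one hydrogen. C4 carries no hydrogen: it bears a phenyl ring with a chlorine at the meta position, and C4 stands next to C5 and C6. That aryl group stays on C4, an inner carbon of the diene. At the saddle point the reacting atoms form a ring of six atoms, and its shape is exo.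

A bond's progress is the share made of its change in Wiberg bond order from end to end of the path; the energies, electronic, in the gas phase, at B3LYP-D3(BJ)/def2-SVP, count from the minimum at the reactant end of the path.

18.2 kcal/mol up to the saddle point, +7.6 kcal/mol from end to end of the path.

The saddle point has C5-S8 at 2.26 Å (bond order 0.43) and C3-O7 at 2.00 Å (bond order 0.37).

At the saddle point the two breaking bonds have come 55% of their way on the mean; its class, 276 steps computed alike, has a median of 55%, with eight of ten from 53% to 57%: this step lies inside that span.

Up to a reaction energy of +7.3 kcal/mol, their median, these steps make up the less uphill half, with saddle points at a median of 54%; the other half at 56%: in this class the bonds have come less far at the saddle points of the less uphill steps; this step is of the more uphill half.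

Three classes computed alike, in the order of their median reaction energies, each with that median and with the median of how far the bonds have come at its saddle points: 207 steps of the kind an addition of a singlet carbene to an alkyne (a cyclopropene forms): -55.8 kcal/mol, 27%; 53 steps of the kind a [2+2] cycloaddition of a ketene with an alkene to a cyclobutanone: -28.4 kcal/mol, 41%; this step's own class, 276 steps: +7.3 kcal/mol, 55%.

Within 2 points of the median of this step's class: there lie eight of ten or more of its steps, and so much a next step of the class has to allow for; less far the less uphill that next step is.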